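For the step `Clc1ccc(-[n:4]2[n:3][n:6][c:9](-c3ccccc3)[n:2]2)cc1>>Clc1ccc([N-:4][N+:2]#[C:9]c2ccccc2)cc1.[N:3]#[N:6]`, how high is the barrier and what does the transition state look like?

The forecaster could see the structures, the bonds that change, the level and the medium; it could see no number of the calculation. The reactant is a five-membered ring running N4, N3, N6, C9, N2, with a chlorophenyl group on N4 and a phenyl group on C9. C9-N6 and N4-N3 break, so N3 and N6 leave as a pair. N2 stays bound to both N4 and C9, and the drawn product carries a negative charge on N4 and a positive charge on N2.

As drawn, from left to right, this step is a loss of dinitrogen from a 2,5-disubstituted tetrazole to a nitrile imine.

The forecaster reasoned that the stabilised ring would resist losing dinitrogen despite the stability of that departing fragment. It expected the phenyl group on C9 to help by conjugating with the forming carbon centre. The chlorophenyl group on N4 should spread the negative charge developing on that nitrogen. The forecaster concluded that these groups would bring the barrier somewhat below that of an unsubstituted ring. For the geometry, the forecaster reasoned that C9 would rehybridise readily toward a linear arrangement with help from the phenyl group. It expected N4-N3 to be stiffer in the ring and to stretch less than C9-N6. The forecaster concluded that a saddle point ahead of an uphill energy change should resemble the products and be late.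

Now the calculation. The ring of the reactant has C9-N6 measuring 1.37 Å at the reactant end of the path and N4-N3 measuring 1.33 Å. The saddle point has a single imaginary frequency of 406i cm-1. Of the stretching of the two breaking bonds in the imaginary mode, C9-N6 makes up 87%. The optimised saddle point shows C9-N6 measuring 1.79 Å at the transition state. The forecast of 2.05 Å for C9-N6 came out 0.26 Å too long. The second breaking bond appears there as N4-N3 measuring 2.22 Å. The forecast of 1.90 Å for N4-N3 came out 0.32 Å too short.

Now the energies. The level is B3LYP-D3(BJ)/def2-SVP in the gas phase and the energies are given in electronic energy, unless something else is named; a barrier is counted from the minimum at the reactant end of the path. The calculation gives a barrier of 44.8 kcal/mol in electronic energy above the minimum at the reactant end of the path at M06-2X/def2-TZVP//B3LYP-D3(BJ)/def2-SVP in the gas phase. A second evaluation comes to a barrier of 44.3 kcal/mol in electronic energy above the minimum at the reactant end of the path at M06-2X/6-311+G(d,p)//B3LYP-D3(BJ)/def2-SVP in the gas phase. A third stands at a barrier of 37.3 kcal/mol in electronic energy above the minimum at the reactant end of the path at B3LYP-D3(BJ)/6-31G(d)//B3LYP-D3(BJ)/def2-SVP in the gas phase. The saddle point of the optimisation itself lies at a barrier of 38.1 kcal/mol in electronic energy above the minimum at the reactant end of the path at B3LYP-D3(BJ)/def2-SVP in the gas phase. The blind forecast of 37.0 kcal/mol for the barrier in electronic energy above the minimum at the reactant end of the path at B3LYP-D3(BJ)/def2-SVP in the gas phase came out 1.1 kcal/mol too low, which counts as a hit.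

Continuum media come next. Going from the gas phase to the SMD (solvation model based on density) continuum model of acetonitrile at B3LYP-D3(BJ)/def2-SVP, in electronic energy, raises the barrier, counted from the reactant at its lowest located minimum, by 2.3 kcal/mol. For the other solvent, going from the gas phase to the SMD (solvation model based on density) continuum model of toluene at B3LYP-D3(BJ)/def2-SVP, in electronic energy, raises the barrier, counted from the reactant at its lowest located minimum, by 1.7 kcal/mol. The two ends of the path are separated by a reaction energy in electronic energy between the minima at the two ends of the path at B3LYP-D3(BJ)/def2-SVP in the gas phase that comes to 18.1 kcal/mol.

How far have the bonds come at the saddle point? Here, by bond order is meant the Wiberg bond order in the IAO basis, by charge the IAO charge. The breaking bonds stand at C9-N6 with a bond order of 0.52 at the transition state and N4-N3 with a bond order of 0.28. Beside them stand C9-N2 with a bond order of 1.85 and N3-N6 with a bond order of 2.54. C9-N6 has made 61% of its change in bond order, and N4-N3 has made 78% of its change in bond order. On average the two breaking bonds stand at 69% of their change in bond order. Along the path the bonds change in one stage, and along the path C9-N6 lags behind N4-N3. On the position of the saddle point along the path, the blind forecast that the transition state would be late holds: the transition state is late.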